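Which end of the three-nitrogen chain bonds to which carbon of the alkyne, and how high is the barrier each way?

Start with the drawing, because it already tells you a good deal. The chain is `C/[N:2]=[N+:4](\C)[N-:1]C(=O)C(F)(F)F`. N2 carries a methyl group, the central N4 carries a methyl group and the formal positive charge, and N1 carries the formal negative charge and a trifluoroacetyl group. The alkyne is `Cl[C:3]#[CH:7]`, with chlorine on C3 and hydrogen on C7.

N1 and N2 are the two ends of the chain, and each can bond to either alkyne carbon. That gives a fork with two branches. Path 2 is `C/[N:2]=[N+:4](\C)[N-:1]C(=O)C(F)(F)F.Cl[C:3]#[CH:7]>>C[N:2]1[N:4](C)[N:1](C(=O)C(F)(F)F)[CH:7]=[C:3]1Cl`, where N2-C3 and N1-C7 form. Path 1 is `C/[N:2]=[N+:4](\C)[N-:1]C(=O)C(F)(F)F.Cl[C:3]#[CH:7]>>C[N:2]1[N:4](C)[N:1](C(=O)C(F)(F)F)[C:3](Cl)=[CH:7]1`, where N2-C7 and N1-C3 form. Each product is a five-membered ring of three nitrogens and two carbons, and in both N2-N4 drops to a single bond and C3-C7 drops from a triple to a double bond. The two products differ in where the chlorine stands: beside N2 on path 2, beside N1 on path 1.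

Here is what a forecaster expected from these structures alone. The forecaster reasoned that the trifluoroacetyl group would pull electron density out of N1 and leave it a poor nucleophile. The forecaster thought that N2 would then act as the effective nucleophilic end. It reasoned that the chlorine would concentrate the filled orbital of the alkyne on C7 and the empty orbital on C3. The forecaster expected that N2 would seek C3 and that N1 would be left to C7. The forecaster argued that path 1 would place the trifluoroacetyl group right next to the chlorine, and that path 2 would put the chlorine beside the small methyl group on N2. The forecaster judged that this second arrangement would be much more relaxed. The forecaster expected that path 2 would have the lower barrier, and it also guessed the gap between the two barriers.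

Now for the barriers. Barriers are counted from the separated molecules; unless something else is named they are given in electronic energy, in the gas phase, at ωB97M-V/def2-TZVP//B3LYP-D3(BJ)/def2-SVP. The blind forecast that path 2 would have the lower barrier holds: the barrier in electronic energy above the separated molecules at ωB97M-V/def2-TZVP//B3LYP-D3(BJ)/def2-SVP in the gas phase on path 2, 12.5 kcal/mol, is lower than that on path 1, 13.9 kcal/mol. As to the size of the gap, the blind forecast of 2.0 kcal/mol for the gap by which path 2 would lie below the other, both barriers taken in electronic energy above the separated molecules at ωB97M-V/def2-TZVP//B3LYP-D3(BJ)/def2-SVP in the gas phase, came out 0.6 kcal/mol too large, which counts as a hit.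

Next, look at the transition states, beginning with path 2. In each, the reacting atoms form a ring of five atoms. The bond orders are of Wiberg's kind, in the IAO basis, at B3LYP-D3(BJ)/def2-SVP. N2-C3 at the transition state of path 2, 2.17 Å, and N1-C7, 2.18 Å, are about the same. How far have these two bonds come? N2-C3 has covered 28% of the way to its product bond order at the transition state of path 2, and N1-C7 has covered 29% of the way to its product bond order. N1-C7 and N2-C3 are about equally far along at the transition state of path 2.

Turn to path 1 and ask the same two questions. N2-C7 at the transition state of path 1, 2.10 Å, is shorter than N1-C3, 2.27 Å. On bond order, N2-C7 has covered 31% of the way to its product bond order at the transition state of path 1, and N1-C3 has covered 25% of the way to its product bond order. Across the pair, the transition state is early in both paths.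

Now set the two barriers side by side: path 2 is favoured over path 1, of the paths computed, and the barrier in electronic energy above the separated molecules at ωB97M-V/def2-TZVP//B3LYP-D3(BJ)/def2-SVP in the gas phase of path 2 lies 1.4 kcal/mol below that of path 1.

Look also at the product side, where the reaction energy in electronic energy between the separate, relaxed molecules of the two sides at ωB97M-V/def2-TZVP//B3LYP-D3(BJ)/def2-SVP in the gas phase on path 1, -63.2 kcal/mol, is higher than that on path 2, -66.9 kcal/mol. Finally, the method that supplied the geometries has barriers of its own, and the barrier in electronic energy above the separated molecules at B3LYP-D3(BJ)/def2-SVP in the gas phase on path 2, 6.3 kcal/mol, is lower than that on path 1, 8.3 kcal/mol.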